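The forecaster could see the drawn structures, the bonds that change, the level and the medium; it could see no number from the calculation. As a chemist would, start with the drawing. The reaction as drawn is `C[c:4]1[cH:6][cH:9]c(=O)o[cH:2]1.c1coc([C:7]#[CH:8])c1>>C[C:4]1=[CH:6][C@@H:9]2C(=O)O[C@H:2]1[C:7](c1ccco1)=[CH:8]2`. As drawn, from left to right, this step is a Diels-Alder reaction of a 2-pyrone with an alkyne. Partner A is `C[c:4]1[cH:6][cH:9]c(=O)o[cH:2]1`, which bears C2, C4, C6 and C9, and partner B is `[CH:8]#[C:7]c1ccco1`, which bears C7 and C8.

Partner A is a six-membered ring with one oxygen in it. Going round that ring, C2 is the carbon bonded to the ring oxygen, C4 carries the methyl group, C6 comes next, and C9 is bonded to the carbonyl carbon. So C2 and C9 are the two ends of the four-carbon stretch C2, C4, C6, C9. In partner B, C7 carries the furan ring and C8 carries hydrogen. Two bonds form, C9-C8 and C2-C7, and no bond is drawn as breaking. In the product, C6-C4 is a double bond, C9-C6 and C4-C2 are single bonds, and C8-C7 is a double bond.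

The forecaster reasoned, mistakenly, that C9 would be poor in electrons because of the conjugated carbonyl, and that C2 would be comparatively rich through the ring oxygen; in fact these groups make C2 the electron-poor end and C9 the richer one. It reasoned that the furan ring would donate into the triple bond and make C8 the more nucleophilic end. On its mistaken view of partner A, the strongest match should then be C8 with C9, and that bond should be the further along of the two. On the same view, the forecaster judged that C2-C7 would have a weaker polar match and would be clearly longer at the transition state. It guessed a length for each bond on that reasoning.

The forecaster argued that partner A would pay for the reaction by giving up its ring conjugation, and that an alkyne would be a poorer partner than a comparable alkene. It guessed a value for the barrier above the complex of the two partners. The forecaster concluded that the transition state would be central, because the forming bonds would still be long against the product and partner A would still keep conjugation.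

Now to the calculated path. The saddle point has a single imaginary frequency of 473i cm-1, and the path runs in one stage. Take the bond from C9 to C8 at this point: the optimised structure has C9-C8 measuring 2.22 Å at the transition state. The forecast of 2.15 Å for C9-C8 is 0.07 Å shorter than the calculated value and counts as a hit. On the oxygen side of the ring, the other forming bond shows C2-C7 measuring 2.26 Å. The forecast of 2.45 Å for C2-C7 is 0.19 Å longer than the calculated value. For scale, the finished bonds show C9-C8 measuring 1.52 Å at the product end of the path and C2-C7 measuring 1.53 Å.

How far along are these bonds in terms of bonding? By bond order is meant the Wiberg bond order in the IAO basis, by charge the IAO charge, at B3LYP-D3(BJ)/def2-SVP. The two forming bonds carry a C9-C8 bond order of 0.33 at the transition state and a C2-C7 bond order of 0.31. On average the two forming bonds stand at 32% of their change in bond order. The blind forecast that the transition state would be central does not hold: the transition state is early. At the transition state, C9-C8 and C2-C7 are about equally far along. In the ring of partner A, the calculation has a C6-C4 bond order of 1.42 at the transition state, a C9-C6 bond order of 1.40 and a C4-C2 bond order of 1.36. The alkyne bond of partner B carries a C8-C7 bond order of 2.36. Partner A has given up 0.05 e of charge at the transition state, and partner B has taken up 0.05 e of charge at the transition state. On the orbitals of the free partners, the gap from the HOMO of partner B to the LUMO of partner A at B3LYP-D3(BJ)/def2-SVP, 4.4 eV, is smaller than the gap from the HOMO of partner A to the LUMO of partner B at B3LYP-D3(BJ)/def2-SVP, 5.6 eV.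

Now the energy. What follows is electronic energy at ωB97M-V/def2-TZVP on geometries from B3LYP-D3(BJ)/def2-SVP in the gas phase wherever nothing else is named, with each barrier counted from the complex of the two partners. The whole step comes with a -36.5 kcal/mol reaction energy in electronic energy between the minima at the two ends of the path at ωB97M-V/def2-TZVP//B3LYP-D3(BJ)/def2-SVP in the gas phase. For the cost of reaching the saddle point, the 18.5 kcal/mol of electronic energy to distort partner A, the 14.4 kcal/mol of electronic energy to distort partner B and the electronic interaction energy of -16.5 kcal/mol between them add up to the barrier of 16.4 kcal/mol in electronic energy above the separated molecules at B3LYP-D3(BJ)/def2-SVP in the gas phase. Of the two partners, the electronic distortion energy of partner B at B3LYP-D3(BJ)/def2-SVP in the gas phase, 14.4 kcal/mol, is smaller than that of partner A, 18.5 kcal/mol. That leaves the main figure, a barrier in electronic energy above the complex of the two partners at ωB97M-V/def2-TZVP//B3LYP-D3(BJ)/def2-SVP in the gas phase that comes to 27.4 kcal/mol. The blind forecast of 27.0 kcal/mol for the barrier in electronic energy above the complex of the two partners at ωB97M-V/def2-TZVP//B3LYP-D3(BJ)/def2-SVP in the gas phase lies 0.4 kcal/mol under the calculated value and counts as a hit.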